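Before any energy, what stands where? The reaction as drawn is `C[Si](C)(C)/[C:3](=[C:9](\C)[CH3:8])[CH:1]=[O:2]>>C[Si](C)(C)/[C:3]([C:9](C)=[CH2:8])=[CH:1]/[OH:2]`. The carbon C3 carries the trimethylsilyl group and also the carbonyl carbon C1, which holds O2. C3 is double-bonded to C9, and C9 bears two methyl groups, one of them the carbon C8 with its hydrogen H8. On the right-hand side the former H8 is bonded to O2, C8 has become a methylene end, and the silicon group is still on C3.

As drawn, from left to right, this step is a [1,5] sigmatropic shift of hydrogen from a methyl group, cis to the carbonyl group, to the oxygen of an enone or enal, giving a dienol.

What has to change for the right-hand structure to arise? The bond H8-O2 forms and the bond H8-C8 breaks. C8-C9 rises to a double bond and C3-C1 rises to a double bond. C9-C3 drops to a single bond and C1-O2 drops to a single bond.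

A sceptic then asks where any number for this step comes from. The saddle point and the minima on both sides were optimised at B3LYP-D3(BJ)/def2-SVP, in the gas phase. The other levels met below are single points on those same geometries, with nothing reoptimised. Two questions stay open. What does going from the geometry's own level to each of the others do to the barrier of this one saddle point? And what are the barrier and the reaction energy at each level? The answers need a convention. What follows is electronic energy at B3LYP-D3(BJ)/def2-SVP in the gas phase, with each barrier counted from the reactant at its lowest located minimum, wherever nothing else is named.

Begin with the shifts, and with the level whose name shares its functional with the geometry's own. In the calculation, going from B3LYP-D3(BJ)/def2-SVP to B3LYP/6-31G(d)//B3LYP-D3(BJ)/def2-SVP, in electronic energy in the gas phase, raises the barrier, counted from the reactant at its lowest located minimum, by 3.6 kcal/mol (this shift includes the effect of dropping the dispersion correction). Now turn to a level that differs from the geometry's own in both parts of its name. Here, going from B3LYP-D3(BJ)/def2-SVP to M06-2X/6-311+G(d,p)//B3LYP-D3(BJ)/def2-SVP, in electronic energy in the gas phase, raises the barrier, counted from the reactant at its lowest located minimum, by 2.7 kcal/mol. A third single point also differs in both parts of its name. For this saddle point, going from B3LYP-D3(BJ)/def2-SVP to ωB97X-D/def2-TZVP//B3LYP-D3(BJ)/def2-SVP, in electronic energy in the gas phase, raises the barrier, counted from the reactant at its lowest located minimum, by 2.4 kcal/mol.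

A shift is a difference and names no height. How high is the saddle point itself, level by level, in the same order? On the geometries optimised at B3LYP-D3(BJ)/def2-SVP, the saddle point's and those of the minima on both sides, the barrier in electronic energy above the reactant at its lowest located minimum in the gas phase comes to 23.9 kcal/mol at B3LYP-D3(BJ)/def2-SVP, 27.5 kcal/mol at B3LYP/6-31G(d), 26.6 kcal/mol at M06-2X/6-311+G(d,p) and 26.3 kcal/mol at ωB97X-D/def2-TZVP.

That leaves the other end of the step. Where does the product stand against the reactant at each level? The calculation has, at the geometry's own level, a 5.5 kcal/mol reaction energy at B3LYP-D3(BJ)/def2-SVP in the gas phase, in electronic energy, between the reactant and the product, each at its lowest located minimum. Next in the same order stands a 9.6 kcal/mol reaction energy at B3LYP/6-31G(d)//B3LYP-D3(BJ)/def2-SVP in the gas phase, in electronic energy, between the reactant and the product, each at its lowest located minimum. Then comes a 2.4 kcal/mol reaction energy at M06-2X/6-311+G(d,p)//B3LYP-D3(BJ)/def2-SVP in the gas phase, in electronic energy, between the reactant and the product, each at its lowest located minimum. The remaining single point brings a 4.1 kcal/mol reaction energy at ωB97X-D/def2-TZVP//B3LYP-D3(BJ)/def2-SVP in the gas phase, in electronic energy, between the reactant and the product, each at its lowest located minimum.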